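How far does the barrier of this hydrogen loss from a small ring move between two kinds of calculation, and what should I allow for on the next step of this sort?

Start with the groups at the reacting atoms, as the drawing gives them: `CC[C@@H]1[N:2]([CH3:9])[CH2:6]1>>CC[C@@H]1[N+:2]([CH2-:9])=[CH:6]1.[H][H]`. In this step, as in every member of its class, a hydrogen-hydrogen bond forms, two carbon-hydrogen bonds break and a carbon-nitrogen single bond becomes a double bond; the members are steps that start from one molecule, all from two public data sets and recomputed here. For the class it counts which bonds change and which of them share an atom, nothing else in the molecule; no member has more than 7 non-hydrogen atoms.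

The reactant, `CC[C@H]1[CH2:6][N:2]1[CH3:9]`, is an aziridine, a three-membered ring of N2, C6 and one further carbon. N2 carries the methyl group, whose carbon is C9, and H9 is one of the three hydrogens on C9. C6 is the ring methylene, a carbon with two hydrogens, and H6 is one of those. Its neighbour in the ring is the carbon with the ethyl group and one hydrogen, and that carbon is also bonded to N2. C9 and C6 are each bonded to N2 and stand apart from one another. Two bonds to hydrogen break in this step: C9-H9 on the methyl group and C6-H6 on the ring. H6 and H9 leave as one molecule, `[H][H]`, through the new bond H6-H9. What is new in the other product, `[CH2-:9][N+:2]1=[CH:6][C@@H]1CC`, is a double bond from N2 to C6 inside the three-membered ring as drawn, with a formal positive charge on N2 and a formal negative charge on C9, which now bears two hydrogens, while C6 bears one.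

Gas phase, electronic energies, barriers from the minimum at the reactant end of the path; the geometries come from B3LYP-D3(BJ)/def2-SVP. 80.7 kcal/mol at B3LYP-D3(BJ)/def2-SVP, 89.0 kcal/mol at ωB97M-V/def2-TZVP: this step's barrier moves by +8.3 kcal/mol between the two. Eight of ten of the 49 steps of its class computed alike show a move between +6.3 kcal/mol and +10.4 kcal/mol, with a median of +8.4 kcal/mol: this step lies inside that span. With the median of the class added, the barrier at B3LYP-D3(BJ)/def2-SVP met the one at ωB97M-V/def2-TZVP within 2.1 kcal/mol in eight of ten or more of the counted steps; the same sum and allowance serve for a next step computed alike. If nothing is added, this step's barrier at B3LYP-D3(BJ)/def2-SVP is 8.3 kcal/mol off the one at ωB97M-V/def2-TZVP; with the median added the sum reads 89.1 kcal/mol and misses by 0.1 kcal/mol: within the allowance. This step is itself among the 49 steps counted.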